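The forecaster saw the drawn structures, the bonds that change, and the method that would be applied. It saw no energy, no length and no bond order. The reactant is `CC(=C=N)CCCN`, written with labels as `CC(C[CH2:3][CH2:6][NH2:9])=[C:7]=[NH:4]`. A chain of three methylene groups runs from the substituted carbon of the cumulated unit to a primary amine, and N9 carries H9. At the other end sits C7, the middle atom of that unit, doubly bonded to N4.

What has to happen can be read from the products, `CC1=[C:7]([NH2:4])[CH2:3]C1` and `[NH:9]=[CH2:6]`. C3-C7 forms and closes a four-membered carbon ring. N4-H9 forms, which turns the terminal nitrogen into an amino group on C7. C6-C3 breaks and N9-H9 breaks, and the fragment of C6 and N9 leaves as a small imine. The reacting atoms form a ring of six atoms at the transition state.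

How would such a step look at its highest point? The forecaster reasoned that the new carbon-carbon bond should form with difficulty inside a small ring. It thought that the shift of a hydrogen between two nitrogens would be easy by itself, but that here it would be tied to a costly rebuilding of the skeleton. The forecaster judged that what the imine and the enamine give back would repay only part of that cost. From this the forecaster concluded that the transition state should be late, with the hydrogen past the midpoint of its journey.

Where would the hydrogen then sit? The forecaster expected the distance to N4 to be near that of a finished amine bond. It expected the distance to N9 to be clearly stretched.

How high would the barrier be? The forecaster argued that the barrier would have to pay for the small ring and for the cleavage of a carbon-carbon bond, and that no conjugative help would offset this. It therefore expected a high value.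

Now to the optimised saddle point, beginning with the hydrogen. On the side of the acceptor nitrogen the calculation finds an N4-H9 distance of 1.40 Å at the transition state, against an N4-H9 distance of 1.02 Å at the product end of the path. The blind forecast of 1.22 Å for N4-H9 at the transition state came out 0.18 Å too short.

On the donor side, the bond starts from an N9-H9 distance of 1.02 Å at the reactant end of the path, and the saddle point has an N9-H9 distance of 1.18 Å at the transition state. For this second distance, the forecast of 1.38 Å for N9-H9 came out 0.20 Å too long.

The carbon skeleton comes next. The optimised structure shows a C3-C7 distance of 2.06 Å and a C6-C3 distance of 2.46 Å. The motion across the saddle point has a single imaginary frequency of 972i cm-1. Within that mode, of the stretching of the four forming and breaking bonds in the imaginary mode, N4-H9 makes up 57%, and of the stretching of the four forming and breaking bonds in the imaginary mode, N9-H9 makes up 37%.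

How far has each bond come? A word on terms: by bond order is meant the Wiberg bond order in the IAO basis, by charge the IAO charge, at B3LYP-D3(BJ)/def2-SVP. For the two bonds that form, C3-C7 stands at 47% of its change in bond order at the transition state, and N4-H9 stands at 40% of its change in bond order. For the two that break, C6-C3 stands at 70% of its change in bond order, and N9-H9 stands at 43% of its change in bond order. Over the set, the four forming and breaking bonds have made 50% of their change in bond order on average. As to the position of the saddle point, the blind forecast that the transition state would be late does not hold: this is a central transition state.

What remains is the height of the climb. The convention is this: what follows is electronic energy at ωB97M-V/def2-TZVP on geometries from B3LYP-D3(BJ)/def2-SVP in the gas phase wherever nothing else is named, with each barrier counted from the minimum at the reactant end of the path. The two ends of the path are separated by a reaction energy in electronic energy between the minima at the two ends of the path at ωB97M-V/def2-TZVP//B3LYP-D3(BJ)/def2-SVP in the gas phase that comes to 15.4 kcal/mol. The step has an 82.8 kcal/mol barrier in electronic energy above the minimum at the reactant end of the path at ωB97M-V/def2-TZVP//B3LYP-D3(BJ)/def2-SVP in the gas phase. On that height, the blind forecast of 50.0 kcal/mol for the barrier in electronic energy above the minimum at the reactant end of the path at ωB97M-V/def2-TZVP//B3LYP-D3(BJ)/def2-SVP in the gas phase came out 32.8 kcal/mol too low.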